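Which bonds have to be made and broken in `[H]/[N:3]=[C:4](\N)[CH2:7][CH:5](C)[CH2:1]O>>N[C:4]([NH2:3])=[CH2:7].C/[CH:5]=[CH:1]\O`, with N3-H1 to make and C1-H1 and C5-C7 to break, and what barrier belongs to this step?

The steps classed with this one are steps that start from one molecule, taken from a public data set and computed anew; they share one pattern of bonds with it: a hydrogen-nitrogen bond forms, a carbon-carbon bond breaks, a carbon-hydrogen bond breaks, two carbon-carbon single bonds become double bonds and a carbon-nitrogen double bond becomes a single bond. For the class it counts which bonds change and which of them share an atom, nothing else in the molecule; no member has more than 9 non-hydrogen atoms.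

Start from the reactant, `[H]/[N:3]=[C:4](\N)[CH2:7][CH:5](C)[CH2:1]O`, a single open chain and an amidine. C4 carries the imine nitrogen N3, an amino group and the methylene carbon C7. C7 is joined to C5, which bears a methyl group and one hydrogen. C5 is joined in turn to C1, the end of the chain, which bears a hydroxyl group and two hydrogens, H1 being one of them. The hydrogen H1 is taken from C1 by N3, the imine nitrogen at the other end of the chain. The chain parts into two molecules at C5-C7. C4-N3 drops to a single bond, while C4-C7 and C1-C5 each rise to a double bond. At the saddle point the reacting atoms form a ring of six atoms. One product is `[CH2:7]=[C:4](N)[NH2:3]`, an alkene with a bare methylene end at C7 and two amino groups on C4, N3 now being one of them. The other is `C/[CH:5]=[CH:1]\O`, an enol with the hydroxyl group and one hydrogen on C1, and the methyl group and one hydrogen on C5.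

One level throughout, B3LYP-D3(BJ)/def2-SVP, gas phase, geometries and harmonic frequencies included; in this class one molecule passes through the saddle point; each barrier is taken from the minimum at the reactant end of the path. At absolute zero the vibrations still hold energy, the zero-point energy; its change up to the saddle point corrects the electronic barrier. This step's barrier goes from 63.1 kcal/mol in electronic energy to 57.9 kcal/mol with zero-point energy: by -5.2 kcal/mol. 33 steps counted for the class: a median correction of -4.7 kcal/mol, four in five between -5.4 kcal/mol and -3.7 kcal/mol; this step's correction lies inside that range. The rule to carry over: electronic barrier less 4.7 kcal/mol gives the barrier with zero-point energy, within 1.0 kcal/mol for at least four in five counted steps. Tried on this step: 63.1 kcal/mol with 4.7 kcal/mol taken off comes to 58.4 kcal/mol; the calculation gives 57.9 kcal/mol: 0.5 kcal/mol off, inside the margin.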